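What can be read off the drawing before any number is asked for? The reactant `C[c:2]1[nH][n:4][c:7](N)[c:1]1N` is a five-membered ring. C2 carries a methyl group and sits next to the ring nitrogen that bears a hydrogen. That nitrogen is bonded to N4, and N4 is bonded to C7. C7 and C1 each carry an amino group, and C1 is bonded back to C2. In the product `C[C:2]12N[N:4]1[C:7](N)=[C:1]2N` a new bond, C2-N4, forms across the ring. This gives a three-membered ring of C2, the hydrogen-bearing nitrogen and N4, joined along C2-N4 to a four-membered ring of C2, N4, C7 and C1. The one double bond left in the drawing stands between C7 and C1.

What would somebody guess from that alone? The forecaster reasoned that the cyclic stabilization of the five-membered ring would have to be given up entirely. It reasoned that two small fused rings would be a poor return for that loss. The amino groups were expected to help the reactant more than the product, and the methyl group was thought to matter only mildly. The forecaster saw no proton transfer and no breaking bond that could ease the motion, so it expected a very high barrier. It judged that the step should cost much energy overall, so the transition state should look like the product. The forecaster argued that with a single bond forming no resting place on the way would be plausible, so the path should pass over one saddle.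

Two conventions have to be fixed before the path can be followed. For the energies, barriers are counted from the minimum at the reactant end of the path; unless something else is named they are given in electronic energy, in the gas phase, at B3LYP-D3(BJ)/def2-SVP. For the bonds, bond orders are Wiberg bond orders in the IAO basis.

Where does the top of the path lie, and how close have C2 and N4 come there? The calculation finds that 26% into the stretch of the path in which the bonds change, the electronic energy at B3LYP-D3(BJ)/def2-SVP in the gas phase stands at 100.1 kcal/mol above the minimum at the reactant end of the path; C2-N4 is 1.88 Å long (bond order 0.48). For this step the calculation gives a barrier of 100.1 kcal/mol in electronic energy above the minimum at the reactant end of the path at B3LYP-D3(BJ)/def2-SVP in the gas phase. A second functional on the same geometry gives a barrier of 95.5 kcal/mol in electronic energy above the minimum at the reactant end of the path at ωB97M-V/def2-TZVP//B3LYP-D3(BJ)/def2-SVP in the gas phase. On the height, the blind forecast of 70.0 kcal/mol for the barrier in electronic energy above the minimum at the reactant end of the path at B3LYP-D3(BJ)/def2-SVP in the gas phase came out 30.1 kcal/mol too low.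

How is the position of that saddle to be judged? On this question, the blind forecast that the transition state would be late does not hold: judged by how far the bond changes have come, the transition state is central.

What remains to be looked at is the product end of the stretch, where the question is what the new bond has become and where the energy stands. There the calculation finds that 89% into the stretch of the path in which the bonds change, the electronic energy at B3LYP-D3(BJ)/def2-SVP in the gas phase stands at 87.7 kcal/mol above the minimum at the reactant end of the path; C2-N4 is 1.60 Å long (bond order 0.85).

Does anything interrupt the way between these two points? On the form of the path, the blind forecast that the path would run in one stage holds: the path has a single stage.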